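`C[C:8]1=[CH:1][CH:7]=[CH:2]C1.O=C/[CH:5]=[CH:6]/Cl`

Look at the bonds before anything else. C8-C5 forms and C2-C6 forms; those are the two new bonds. In the same step C8-C1 drops to a single bond, C7-C2 drops to a single bond, C5-C6 drops to a single bond, and C1-C7 rises to a double bond. You can read all of this straight from the reaction as drawn: `C[C:8]1=[CH:1][CH:7]=[CH:2]C1.O=C/[CH:5]=[CH:6]/Cl>>C[C@:8]12C[C@H:2]([CH:7]=[CH:1]1)[C@@H:6](Cl)[C@@H:5]2C=O`. The diene `C[C:8]1=[CH:1][CH:7]=[CH:2]C1` carries a methyl group on C8. Its partner `O=C/[CH:5]=[CH:6]/Cl` carries the aldehyde group on C5 and the chlorine on C6. At the transition state the reacting atoms form a ring of six atoms, and the approach is endo.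

Now, how high is the barrier? Two further questions come with that one. High above what? And by which level of theory? Let us fix a convention before any value appears: energies are given in electronic energy at ωB97M-V/def2-TZVP//B3LYP-D3(BJ)/def2-SVP in the gas phase, unless something else is named, and a barrier is counted from the separated molecules.

With that settled, the calculation gives a 12.0 kcal/mol barrier in electronic energy above the separated molecules at ωB97M-V/def2-TZVP//B3LYP-D3(BJ)/def2-SVP in the gas phase.

What if you start the count somewhere else? The two molecules meet and form a complex on the way to the saddle point, and that complex is a starting point of its own. From there the same saddle point stands as a 16.7 kcal/mol barrier in electronic energy above the complex of the two partners at ωB97M-V/def2-TZVP//B3LYP-D3(BJ)/def2-SVP in the gas phase. How far apart do the two zeros lie at the level that supplied the geometries? Here counted from the complex of the two partners the barrier in electronic energy at B3LYP-D3(BJ)/def2-SVP in the gas phase is 7.4 kcal/mol higher than counted from the separated molecules. One caution: in a basis of this size each partner borrows the other's basis functions once the two are close, which lowers the complex and the transition state by a few kcal/mol against the separated molecules (basis-set superposition).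

Next question: what happens to the value when you hold every geometry fixed and change only the level? Side by side, keeping the structures of the saddle point and of the minima on both sides as B3LYP-D3(BJ)/def2-SVP gave them, the barrier in electronic energy above the separated molecules in the gas phase is 5.5 kcal/mol at B3LYP-D3(BJ)/def2-SVP, 5.3 kcal/mol at B3LYP-D3(BJ)/6-31G(d), 10.1 kcal/mol at B3LYP-D3(BJ)/def2-TZVP, 11.9 kcal/mol at M06-2X/def2-TZVP and 12.0 kcal/mol at ωB97M-V/def2-TZVP.

You can also take each level against the geometry's own, one at a time. For the other small basis, going from B3LYP-D3(BJ)/def2-SVP to B3LYP-D3(BJ)/6-31G(d)//B3LYP-D3(BJ)/def2-SVP, in electronic energy in the gas phase, moves the barrier, counted from the separated molecules, by 0.2 kcal/mol, which counts as about the same. With the same functional in the triple-zeta basis, going from B3LYP-D3(BJ)/def2-SVP to B3LYP-D3(BJ)/def2-TZVP//B3LYP-D3(BJ)/def2-SVP, in electronic energy in the gas phase, raises the barrier, counted from the separated molecules, by 4.6 kcal/mol. And with another functional, going from B3LYP-D3(BJ)/def2-SVP to M06-2X/def2-TZVP//B3LYP-D3(BJ)/def2-SVP, in electronic energy in the gas phase, raises the barrier, counted from the separated molecules, by 6.4 kcal/mol.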